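`Cl[C:1]([CH:9]=[CH2:7])=[CH2:2].COC(=O)[CH:3]=[CH2:8]>>COC(=O)[C@@H:3]1[CH2:7][CH:9]=[C:1](Cl)[CH2:2][CH2:8]1`

`C[C:1]([CH:9]=[CH2:7])=[CH2:2].COC(=O)[CH:3]=[CH2:8]>>COC(=O)[C@@H:3]1[CH2:7][CH:9]=[C:1](C)[CH2:2][CH2:8]1`

Read from left to right, both reactions drawn here are of one class: each is a Diels-Alder reaction.

Same in both: the partner is methyl acrylate, with its ester group on C3 of the C3-C8 double bond, and the reacting diene chain runs C7, C9, C1, C2. The bond changes are shared as well. C7-C3 forms and C2-C8 forms, so each end of the chain gets joined to one acrylate carbon. Two new bonds, and no bond breaks outright. C3-C8 drops to a single bond, C7-C9 drops to a single bond, C1-C2 drops to a single bond, and C9-C1 rises to a double bond.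

The one change is the group on C1. The chloro member carries a chlorine atom there, which makes its diene chloroprene. The methyl member carries a methyl group there, which makes its diene isoprene. C1 is an inner carbon of the chain: it gets no new bond itself, and it sits right next to C2, which does.

Products: six-membered rings made of C3, C7, C9, C1, C2 and C8, each a cyclohexene with its ring double bond at C9-C1. The ester group stays on C3, and the varied group stays on C1, three bonds from C3 either way round the ring.

Which barrier is the lower is said only for gaps over 1.0 kcal/mol; every barrier below is an electronic energy in the gas phase; the energies at both levels rest on the geometries optimised at B3LYP-D3(BJ)/def2-SVP; the zero of both barriers is the separated molecules.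

For the chloro member the barrier at M06-2X/def2-TZVP is 15.5 kcal/mol, for the methyl member it is 16.9 kcal/mol: the chloro member has the lower one, by 1.4 kcal/mol.

At ωB97M-V/def2-TZVP one finds a barrier of 16.7 kcal/mol for the chloro member and of 17.9 kcal/mol for the methyl member: the two lie 1.2 kcal/mol apart, and the chloro member has the lower barrier.

Between M06-2X/def2-TZVP and ωB97M-V/def2-TZVP the two barriers move by +1.2 kcal/mol (the chloro member) and +1.0 kcal/mol (the methyl member): the gap (the methyl member's barrier less the chloro member's) goes from +1.4 kcal/mol to +1.2 kcal/mol and so moves by 0.2 kcal/mol.

For the 3,577 pairs counted in this class, which 3,821 reactions make up, a single barrier moves by a median of 0.8 kcal/mol, the gap of a pair by a median of 0.2 kcal/mol, signs left aside; eight of ten gaps keep within 0.3 kcal/mol; of the 1,957 pairs whose gap is called at M06-2X/def2-TZVP, the order is kept at ωB97M-V/def2-TZVP by 1,832, turned round by none and too close to call for 125; this pair is one of those counted.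

With a further pair of the class in view, the gap at M06-2X/def2-TZVP carries over to ωB97M-V/def2-TZVP as it is, within 0.3 kcal/mol in eight cases of ten; the barriers themselves move at least twice as far: 0.8 kcal/mol in the median against 0.2 kcal/mol; none of these numbers says how accurate either level is.

Worked on this pair: a move of 0.2 kcal/mol, within the 0.3 kcal/mol that eight of ten keep; and the order stands: the lower barrier is the chloro member's at M06-2X/def2-TZVP and at ωB97M-V/def2-TZVP.

How often such an estimate holds was counted on some computed cases of the class; for further cases it may hold less often.

Each member's transition state is the exo one; the endo paths are not compared here.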